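`CC[C@@H:4]([C:3](C)=[O:5])[Si:7](C)(C)C`

Both paths begin from the same kind of molecule: a ketone whose carbonyl carbon C3 bears a methyl group and the oxygen O5, and whose neighbouring carbon C4 bears an ethyl group, a hydrogen and a trimethylsilyl group attached through Si7. The two reactants are mirror images, differing in the sense of the stereocentre at C4, but the hand drawn is arbitrary, and either enantiomer can take either path.

The paths also share their list of bond changes. Si7-O5 forms and Si7-C4 breaks. C4-C3 rises to a double bond, and C3-O5 drops to a single bond. C4 and O5 are both joined to C3 and have no bond to each other, and the trimethylsilyl group moves between these two flanking atoms. The methyl group on C3, the ethyl group and the hydrogen on C4, and the three methyl groups on silicon keep their bonds. In both products C4 is an alkene carbon, and the stereocentre of the reactant is gone.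

With the same bonds on both sides, the fork lies in the name of the product. The Z-alkene path is written `CC[C@@H:4]([C:3](C)=[O:5])[Si:7](C)(C)C>>CC/[CH:4]=[C:3](/C)[O:5][Si:7](C)(C)C`, with the ethyl group on C4 and O5 on C3 on the same side of the new double bond. The E-alkene path is written `CC[C@H:4]([C:3](C)=[O:5])[Si:7](C)(C)C>>CC/[CH:4]=[C:3](\C)[O:5][Si:7](C)(C)C`, with these two groups on opposite sides.

This leaves several matters open. How do the two products compare in energy with the reactant? Where on its path does each transition state stand? How high is each barrier? And do the two transition states differ in their bonds and charges, or only in their energies?

The ends of the paths come first. What follows is electronic energy at ωB97M-V/def2-TZVP on geometries from B3LYP-D3(BJ)/def2-SVP in the gas phase wherever nothing else is named, with each barrier counted from the reactant at its lowest located minimum. For the two end points, the calculation places a reaction energy on the Z-alkene path of -10.3 kcal/mol in electronic energy between the separate, relaxed molecules of the two sides at ωB97M-V/def2-TZVP//B3LYP-D3(BJ)/def2-SVP in the gas phase beside a reaction energy on the E-alkene path of -9.3 kcal/mol in electronic energy between the separate, relaxed molecules of the two sides at ωB97M-V/def2-TZVP//B3LYP-D3(BJ)/def2-SVP in the gas phase.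

The saddle points come next, and a description of them needs its terms defined: the bond orders are of Wiberg's kind, in the IAO basis and the charges are IAO charges, at B3LYP-D3(BJ)/def2-SVP. Does either saddle point stand nearer one end of its path? In the calculation, the transition state is central in both paths.

How high, then, does each path reach from its reactant? From the E-alkene path to the Z-alkene path the barrier in electronic energy above the reactant at its lowest located minimum at ωB97M-V/def2-TZVP//B3LYP-D3(BJ)/def2-SVP in the gas phase goes up by 4.5 kcal/mol, from 29.6 kcal/mol to 34.1 kcal/mol. With these two barriers in hand, the E-alkene path is favoured over the Z-alkene path, of the paths computed.

What, then, sets the two transition states apart? Three kinds of quantity can be laid side by side here: the progress of the bonds at silicon, the charges on the three atoms that exchange partners, and the synchronicity of the change. Set against each other, the two paths are about the same in the mean share of their change in bond order that the two forming and breaking bonds have made, the charge on Si7, the charge on C4, the charge on O5 and the synchronicity, all at the transition state.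

One further question concerns the E-alkene transition state by itself. Silicon is there attached to two partners at once, one on its way out and one on its way in. Which of the two bonds has come further? Si7-C4 and Si7-O5 are about equally far along at the E-alkene transition state.

The last question is how the two barriers look with the method that supplied the geometries. The Z-alkene path has a barrier of 37.8 kcal/mol in electronic energy above the reactant at its lowest located minimum at B3LYP-D3(BJ)/def2-SVP in the gas phase on the Z-alkene path. The E-alkene path has a barrier of 32.9 kcal/mol in electronic energy above the reactant at its lowest located minimum at B3LYP-D3(BJ)/def2-SVP in the gas phase on the E-alkene path. Side by side, the barrier in electronic energy above the reactant at its lowest located minimum at B3LYP-D3(BJ)/def2-SVP in the gas phase on the Z-alkene path, 37.8 kcal/mol, is higher than that on the E-alkene path, 32.9 kcal/mol.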